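The question asks which bonds are broken and made, and at which labelled atoms, in `COCC[C:6]1(CCOC)[N:2]=[N:3][CH2:4][S:1]1>>COCC[C-:6](CCOC)[S+:1]=[CH2:4].[N:2]#[N:3]`.

As drawn, from left to right, this step is a loss of dinitrogen from a 2,5-dihydro-1,3,4-thiadiazole to a reactive thiocarbonyl ylide, which goes on to a thiirane in the Barton-Kellogg olefination.

C4-N3 and N2-C6 are the two bonds that have to break, and the drawing makes no bond between atoms that were apart. The reactant is a five-membered ring of S1, C4, N3, N2 and C6, with a double bond between N2 and N3, and it carries no formal charge. C4 is a methylene carbon, bonded to S1 and N3. C6 is bonded to S1 and N2 and carries two methoxyethyl chains, each made of two methylene carbons, an ether oxygen and a methyl group. N2 and N3 leave as dinitrogen, a neutral molecule in which N3-N2 rises to a triple bond. The other product is an open chain in which C4-S1 rises to a double bond, with C4 as a methylene end on S1. In that chain S1 bears a formal positive charge and C6 a formal negative charge.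

Every barrier is taken from the reactant at its lowest located minimum; the structures are the gas-phase ones throughout, and a solvent model is laid on them in single-point calculations; the barriers told here are electronic energies, all at B3LYP-D3(BJ)/def2-SVP. In a conductor-like polarizable continuum model of acetonitrile this step's barrier is 30.3 kcal/mol; in the SMD (solvation model based on density) continuum model of acetonitrile it is 31.8 kcal/mol; that makes a shift of +1.5 kcal/mol. Across the 36 steps counted in this class, eight of ten shifts lie from +0.4 kcal/mol to +1.3 kcal/mol, around a median of +0.9 kcal/mol; this step is one of the counted; it lies above that span. When a further step of the class is taken up, add 0.9 kcal/mol to the value in the conductor-like model of acetonitrile, and the result estimates that step's barrier in the SMD model of acetonitrile; the margin that goes with the estimate is 0.5 kcal/mol (so far does the span reach from its median); the margin is as wide as the shift scatters in the class and says nothing of a model's accuracy; with 0.5 kcal/mol of margin on 0.9 kcal/mol, eight cases of ten share the sign of the shift, while its size runs from +0.4 kcal/mol to +1.3 kcal/mol: which way is settled, how far is not. This step's barrier by the rule is 30.3 kcal/mol plus 0.9 kcal/mol, which is 31.2 kcal/mol; the barrier computed in the SMD model of acetonitrile is 31.8 kcal/mol, and that leaves 0.6 kcal/mol, outside the margin; had nothing been added, 1.5 kcal/mol would lie between the two.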